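Which bonds does this step make and break, between which atoms, and what margin does its class call for on a further step?

In the reaction as drawn, `N#C/[CH:2]=[CH:5]/[CH:1]=[CH2:3].c1ccc([C:4](c2ccccc2)=[S:7])cc1>>N#C[C@@H:2]1[CH:5]=[CH:1][CH2:3][S:7][C:4]1(c1ccccc1)c1ccccc1`, the reacting carbon C2 carries a cyano group and one hydrogen, the reacting carbon C3 is a methylene end, and the reacting carbon C4 carries two phenyl groups. As drawn, from left to right, this step is a hetero-Diels-Alder reaction of a diene with a thiocarbonyl compound.

Two molecules stand on the left. One is an open-chain nitrile whose four chain carbons run C2, C5, C1, C3, with double bonds C2-C5 and C1-C3 joined by the single bond C5-C1. The other is thiobenzophenone, in which C4 is double-bonded to the sulfur atom S7.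

One molecule stands on the right. Its ring has six members, five carbons and one sulfur. Two bonds form: C2-C4 joins the cyano-bearing end of the diene to the thiocarbonyl carbon, and C3-S7 joins the methylene end of the diene to sulfur. C4-S7 drops to a single bond. C2-C5 and C1-C3 each drop to a single bond, and C5-C1 rises to a double bond. In the product, C4 is bonded to S7, C2 and the two phenyl groups, and C3 is a methylene group between C1 and S7. C2 is the one stereocentre drawn, bearing the cyano group, one hydrogen, C4 and C5.

All energies are electronic energies in the gas phase; a reaction energy is the difference between the separate, relaxed molecules of the two sides; both levels are run on one set of geometries, from B3LYP-D3(BJ)/def2-SVP.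

This step's reaction energy reads -28.3 kcal/mol at M06-2X/def2-TZVP and -32.0 kcal/mol at ωB97M-V/def2-TZVP: the reaction energy shifts by -3.7 kcal/mol.

Within the class, over 160 counted steps, the shift has a median of -2.8 kcal/mol, eight of ten from -4.3 kcal/mol to -1.4 kcal/mol; among those counted, this step lies inside that span.

For a further step in this class, the class's rule gives that step's reaction energy at ωB97M-V/def2-TZVP as the one at M06-2X/def2-TZVP less 2.8 kcal/mol, with a margin of 1.5 kcal/mol, that span's farthest reach from its median; such a margin covers the move from one level to the other and says nothing of the error left at the second; in this class the margin exceeds half of the median shift (1.5 kcal/mol against 2.8 kcal/mol): eight of ten counted steps shift the same way, by anything from -4.3 kcal/mol to -1.4 kcal/mol, so the rule gives the direction rather than the size.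

On this step: -28.3 kcal/mol less 2.8 kcal/mol gives -31.1 kcal/mol, against -32.0 kcal/mol at ωB97M-V/def2-TZVP; the difference, 0.9 kcal/mol, is inside the margin; without the median shift the two values lie 3.7 kcal/mol apart.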